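`CN(C)C(=O)C[CH2:8][C:1](=O)[N:3]=[N+:4]=[N-:2]>>CN(C)C(=O)C[CH2:8][N:3]=[C:1]=O.[N:4]#[N:2]`

`C[Si](C)(C)OC[CH2:8][C:1](=O)[N:3]=[N+:4]=[N-:2]>>C[Si](C)(C)OC[CH2:8][N:3]=[C:1]=O.[N:4]#[N:2]`

Each of the two reactions drawn here, read from left to right, is a Curtius rearrangement.

What stays the same in both reactions is the reacting end of the molecule. Each reactant is an acyl azide: the methylene carbon C8 is bonded to the carbonyl carbon C1, and C1 carries the azide chain of N3, N4 and N2, with N3 as its attached atom. In the dimethylcarbamoyl member and the trimethylsiloxy member alike, the bond C8-N3 forms, and the bonds C8-C1 and N3-N4 break. C8 thereby exchanges C1 for N3 as its bonding partner, C1-N3 rises to a double bond, and N4-N2 rises to a triple bond. The one group that is changed stands on the unlabelled methylene carbon bonded to C8. In the dimethylcarbamoyl member it is attached through a carbonyl carbon that bears a dimethylamino nitrogen; in the trimethylsiloxy member it is attached through an oxygen bonded to a silicon with three methyl groups. This group sits on no reacting atom but on a neighbour of one: a single methylene carbon separates it from C8. The products of each member are an isocyanate, which retains the changed group on its chain, and dinitrogen, formed from N4 and N2.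

Either member's barrier starts from the reactant at its lowest located minimum; which barrier is the lower is said only for gaps over 1.0 kcal/mol; every barrier below is an electronic energy in the gas phase; the energies at both levels rest on the geometries optimised at B3LYP-D3(BJ)/def2-SVP. At B3LYP-D3(BJ)/def2-SVP the calculation gives 38.7 kcal/mol for the dimethylcarbamoyl member and 35.2 kcal/mol for the trimethylsiloxy member; the trimethylsiloxy member's is the lower by 3.5 kcal/mol. The dimethylcarbamoyl member comes to a barrier of 32.3 kcal/mol at B3LYP-D3(BJ)/def2-TZVP, the trimethylsiloxy member to one of 29.7 kcal/mol; the trimethylsiloxy member's is the lower by 2.6 kcal/mol. With the change of level the dimethylcarbamoyl member's barrier moves by -6.4 kcal/mol and the trimethylsiloxy member's by -5.5 kcal/mol: the gap (the trimethylsiloxy member's barrier less the dimethylcarbamoyl member's) goes from -3.5 kcal/mol to -2.6 kcal/mol and so moves by 0.9 kcal/mol. Among 238 counted pairs that 183 reactions of the class form, a barrier's move has a median size of 5.8 kcal/mol, a gap's move one of 0.2 kcal/mol, and eight of ten gaps move by no more than 0.6 kcal/mol; of the 100 pairs whose gap is called at B3LYP-D3(BJ)/def2-SVP, the order at B3LYP-D3(BJ)/def2-TZVP is the same in 85, the reverse in none and too close to call in 15; the class's count takes in this pair too. If a further pair of this class is in question, the gap at B3LYP-D3(BJ)/def2-SVP stands for the gap at B3LYP-D3(BJ)/def2-TZVP, give or take 0.6 kcal/mol in eight cases of ten; a barrier by itself moves by 5.8 kcal/mol in the median, at least twice as far as a gap (0.2 kcal/mol); the 0.6 kcal/mol comes from the spread of the gaps' moves and says nothing of the error of either level. This pair's gap moves by 0.9 kcal/mol, beyond the allowance of 0.6 kcal/mol; the trimethylsiloxy member has the lower barrier at B3LYP-D3(BJ)/def2-SVP and at B3LYP-D3(BJ)/def2-TZVP alike: the order holds.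

How often such an estimate holds was counted on some computed cases of the class; for further cases it may hold less often.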